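Which groups sit on or next to the reacting atoms of `CC(C)/[CH:6]=[S+:1]/[O-:3].C[C:2](c1ncco1)=[CH2:8]>>CC(C)[C@H:6]1[S:1][O:3][C@:2](C)(c2ncco2)[CH2:8]1`? In the first molecule, C6 carries one hydrogen and an isopropyl group and is doubly bonded to S1. S1 bears the formal positive charge and is singly bonded to O3, which bears the formal negative charge. In the other molecule, C2 carries a methyl group and an oxazole ring, attached through the ring carbon that lies between the ring nitrogen and the ring oxygen. C2 is doubly bonded to C8, a methylene end.

The step drawn here, read from left to right, is a 1,3-dipolar cycloaddition of a sulfine (a thiocarbonyl oxide) to an alkene.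

Which atoms meet? The two ends of the sulfine's three-atom chain, C6 and O3, meet the two ends of the alkene's double bond. C6 meets the methylene end, and C6-C8 forms. O3 meets the carbon with the methyl group and the oxazole ring, and O3-C2 forms. Two bonds form in this step, and neither drawn molecule loses an atom.

What becomes of the drawn double bonds? C6-S1 drops to a single bond, and C8-C2 drops to a single bond.

What is new in the product? It has a saturated five-membered ring of C6, S1, O3, C2 and C8, and no atom bears a formal charge. C6 now bears the isopropyl group, one hydrogen, S1 and C8. C2 now bears the methyl group, the oxazole ring, O3 and C8. Both are stereocentres as drawn.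

Electronic energies in the gas phase, barriers from the separated molecules; both levels on geometries from B3LYP-D3(BJ)/def2-SVP. This step's numbers are for its endo transition state, which lies above the exo one. Endo and exo go by the alkene's methyl group here, and not by its aryl group. At B3LYP-D3(BJ)/def2-SVP this step's barrier is 3.6 kcal/mol, at ωB97M-V/def2-TZVP 15.5 kcal/mol: a move by +11.9 kcal/mol. That move has a median of +11.7 kcal/mol in its class (423 steps computed alike) and runs from +10.7 kcal/mol to +12.6 kcal/mol in eight of ten: this step lies inside that span. For a next step of this class computed alike: add the class's median to the barrier at B3LYP-D3(BJ)/def2-SVP and allow for 1.0 kcal/mol: so near the sum came to the barrier at ωB97M-V/def2-TZVP in eight of ten or more of these steps. For this step too the sum came within the allowance: 15.3 kcal/mol, 0.2 kcal/mol from its barrier at ωB97M-V/def2-TZVP.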